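Two bonds have to break in `COC(=O)[C:2]1=[C:9](C)[CH2:6][S@:1](=O)[O:7][CH2:4]1>>COC(=O)[C:2]([C:9](C)=[CH2:6])=[CH2:4].O=[S:1]=[O:7]`: C6-S1 and C4-O7. Let us read the left side slowly, with the drawing on the board. We walk around the ring from C2 to C9, on to C6, S1 and O7, then to C4 and back to C2, and we count six ring atoms. C2 carries the ester group, C9 carries the methyl group, and S1 carries one further oxygen outside the ring.

Now the right side. With C6-S1 gone, C6-C9 rises to a double bond. With C4-O7 gone, C2-C4 rises to a double bond. Between them, C9-C2 drops to a single bond. O7-S1 gains double-bond character, and S1 leaves with both of its oxygens. As drawn, from left to right, this step is a retro-hetero-Diels-Alder loss of sulfur dioxide from a sultine to a diene.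

We work with a saddle point and the minima on both sides, all optimised at B3LYP-D3(BJ)/def2-SVP. In the calculation the saddle point is exo, and the reacting atoms form a ring of six atoms there. Every other level enters as a single point on those optimised geometries. So what is open for us? How high is the saddle point above the reactant? And what number does each level put on it?

The level is B3LYP-D3(BJ)/def2-SVP in the gas phase, the energies are given in electronic energy and a barrier is counted from the reactant at its lowest located minimum, unless something else is named. We begin with the level of the geometries, which gives a barrier that comes to 18.9 kcal/mol in electronic energy above the reactant at its lowest located minimum at B3LYP-D3(BJ)/def2-SVP in the gas phase. The first single point gives a barrier that comes to 21.8 kcal/mol in electronic energy above the reactant at its lowest located minimum at PBE0-D3(BJ)/def2-TZVP//B3LYP-D3(BJ)/def2-SVP in the gas phase. Our second single point brings a barrier that comes to 27.2 kcal/mol in electronic energy above the reactant at its lowest located minimum at ωB97X-D/def2-SVP//B3LYP-D3(BJ)/def2-SVP in the gas phase.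

Now we turn to the far end of the step, where the diene `C=C(C)C(=C)C(=O)OC` and `O=S=O` stand apart. What does each level say about the two sides? The level of the geometries has a 16.9 kcal/mol reaction energy in electronic energy between the separate, relaxed molecules of the two sides at B3LYP-D3(BJ)/def2-SVP in the gas phase. From the first single point comes a 16.0 kcal/mol reaction energy in electronic energy between the separate, relaxed molecules of the two sides at PBE0-D3(BJ)/def2-TZVP//B3LYP-D3(BJ)/def2-SVP in the gas phase. The second single point has an 18.3 kcal/mol reaction energy in electronic energy between the separate, relaxed molecules of the two sides at ωB97X-D/def2-SVP//B3LYP-D3(BJ)/def2-SVP in the gas phase.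

Back to the barrier, then, and to the distance between levels. How far does each single point stand from the level of the geometries? Taking them in the same order, set against B3LYP-D3(BJ)/def2-SVP, PBE0-D3(BJ)/def2-TZVP//B3LYP-D3(BJ)/def2-SVP raises the barrier, counted from the reactant at its lowest located minimum, by 2.9 kcal/mol; both barriers are in electronic energy in the gas phase. Then, for the second single point, set against B3LYP-D3(BJ)/def2-SVP, ωB97X-D/def2-SVP//B3LYP-D3(BJ)/def2-SVP raises the barrier, counted from the reactant at its lowest located minimum, by 8.3 kcal/mol; both barriers are in electronic energy in the gas phase. Outside that comparison, ωB97M-V/def2-TZVP, which benchmarks usually find more accurate, gives this step a reaction energy of +10.6 kcal/mol on the same geometries.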